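Looking at `C=CO[C@H](C=C)C1CCC1` on the board, the forecaster thought at once of a sigmatropic shift of an allyl vinyl ether running through a cyclic array of six atoms. Let us write the reaction with labels so that we can all point at the same atoms: `C1CC([C@H:4]([O:7][CH:3]=[CH2:5])[CH:9]=[CH2:2])C1>>C1CC(/[CH:4]=[CH:9]\[CH2:2][CH2:5][CH:3]=[O:7])C1`. We read off the drawing what has to happen. C5-C2 forms, and O7-C4 breaks. C3-O7 rises to a double bond and becomes the aldehyde carbonyl of `[O:7]=[CH:3][CH2:5][CH2:2]/[CH:9]=[CH:4]\C1CCC1`, and C4-C9 rises to a double bond next to the cyclobutyl ring. C5-C3 drops to a single bond, and C9-C2 drops to a single bond.

Now the forecast, retold briefly. The forecaster reasoned that trading an ether linkage and an alkene for a carbonyl group and a carbon-carbon single bond should release energy. It reasoned that this release would pull the transition state toward the reactant side, while the coupling of the two bond events would keep it near the middle, and its guess was a central one. The forecaster expected the boat shape to cost more than a chair would. The forecaster thought that the cyclobutyl group on C4 would stabilise positive character developing there, and that this should take something off the barrier. For the geometry it expected the carbon-oxygen bond to be clearly stretched, and the new carbon-carbon bond to be still long, since it thought that carbon-carbon formation would come after carbon-oxygen cleavage.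

We turn to the calculation, and we start with the geometry. The reacting atoms form a ring of six atoms at the saddle point, in a boat shape. We take the new carbon-carbon contact, where the optimised structure has a C5-C2 distance of 2.46 Å at the transition state, on its way to a C5-C2 distance of 1.54 Å at the product end of the path. The blind forecast of 2.30 Å for C5-C2 at the transition state was 0.16 Å too short. The ether bond starts from an O7-C4 distance of 1.44 Å at the reactant end of the path, and the saddle point shows an O7-C4 distance of 2.01 Å at the transition state. On this bond, the forecast of 1.98 Å for O7-C4 was 0.03 Å too short, which counts as a hit.

How far have the bonds come? A word on definitions: the charges are IAO charges and the bond orders are of Wiberg's kind, in the IAO basis, at B3LYP-D3(BJ)/def2-SVP. In the calculation we find C5-C2 with a bond order of 0.28 at the transition state and O7-C4 with a bond order of 0.35. Counted as progress, C5-C2 stands at 28% of its change in bond order, and O7-C4 stands at 62% of its change in bond order. The four bonds around the ring can be read next to these: C3-O7 with a bond order of 1.42, C4-C9 with a bond order of 1.37 and C5-C3 with a bond order of 1.52. The remaining one is C9-C2 with a bond order of 1.56. For the two main bonds, on average the two forming and breaking bonds stand at 45% of their change in bond order. As to where that places the saddle point on the path, the blind forecast that the transition state would be central holds: the transition state is central.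

What remains on the board is the energy, and we fix the convention before we write anything down: what follows is enthalpy at ωB97M-V/def2-TZVP on geometries from B3LYP-D3(BJ)/def2-SVP in the gas phase wherever nothing else is named, with each barrier counted from the reactant at its lowest located minimum. For the step from one side to the other the computed value is a reaction energy in enthalpy between the separate, relaxed molecules of the two sides at ωB97M-V/def2-TZVP//B3LYP-D3(BJ)/def2-SVP in the gas phase that comes to -15.7 kcal/mol. How high is the climb to the boat? We write under the arrow a barrier in enthalpy above the reactant at its lowest located minimum at ωB97M-V/def2-TZVP//B3LYP-D3(BJ)/def2-SVP in the gas phase that comes to 35.4 kcal/mol. The blind forecast of 32.0 kcal/mol for the barrier in enthalpy above the reactant at its lowest located minimum at ωB97M-V/def2-TZVP//B3LYP-D3(BJ)/def2-SVP in the gas phase was 3.4 kcal/mol too low.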